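What the forecaster could see were the drawn structures and the list of bonds that change, and what it could not see was any number from the calculation. The reaction as drawn is `O[C@@H:3]1[C:9](=[O:6])[O:2][CH2:7]1>>[O+:6]#[C-:9].O[CH2:3][CH:7]=[O:2]`.

The reactant is drawn with a four-membered ring that holds a carbonyl group. That ring is closed by C3, C9, O2 and C7. The carbonyl carbon C9 carries O6 and is bonded to C3 and O2. C3 bears the hydroxyl group, and H7 is bonded to C7. Reading across the arrow, C3-C9 and O2-C9 break, so C9 leaves with O6 as carbon monoxide. C7-H7 breaks and C3-H7 forms, so H7 passes from C7 to C3. C7-O2 rises to a double bond, which gives the aldehyde group of the second product, and C9-O6 rises to a triple bond.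

The forecaster reasoned that a single transition state would have to carry all of these changes. The forecaster argued that losing both sigma bonds at C9 should be costly. H7 was expected to move in the same event, so that neither C7 nor C3 would end up as a bare cation or carbene. The forecaster concluded that the barrier should stand above those of ordinary pericyclic ring openings. The forecaster pictured H7 in flight between C7 and C3, with C3-H7 still somewhat longer than C7-H7. The forecaster reasoned that bond breaking must be paid for before the new multiple bonds are complete, so that the transition state should lie near the middle of the path.

Any figure for this climb needs its convention, and here the level is ωB97M-V/def2-TZVP//B3LYP-D3(BJ)/def2-SVP in the gas phase and the energies are given in electronic energy, unless something else is named; a barrier is counted from the minimum at the reactant end of the path. For the climb itself the calculation gives a 69.2 kcal/mol barrier in electronic energy above the minimum at the reactant end of the path at ωB97M-V/def2-TZVP//B3LYP-D3(BJ)/def2-SVP in the gas phase. The blind forecast of 62.0 kcal/mol for the barrier in electronic energy above the minimum at the reactant end of the path at ωB97M-V/def2-TZVP//B3LYP-D3(BJ)/def2-SVP in the gas phase lies 7.2 kcal/mol under the calculated value. The energy balance of the step comes to a reaction energy of 7.1 kcal/mol in electronic energy between the minima at the two ends of the path at ωB97M-V/def2-TZVP//B3LYP-D3(BJ)/def2-SVP in the gas phase.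

The optimised structure at the summit has a single imaginary frequency of 462i cm-1. C3-H7 makes up 68% of the stretching of the four forming and breaking bonds in the imaginary mode.

The bond that H7 leaves goes from a C7-H7 distance of 1.10 Å at the reactant end of the path to a C7-H7 distance of 1.19 Å at the transition state. The forecast of 1.30 Å for C7-H7 is 0.11 Å longer than the calculated value. The bond that H7 enters has a C3-H7 distance of 1.11 Å at the product end of the path, set against a C3-H7 distance of 1.74 Å at the transition state. The forecast of 1.40 Å for C3-H7 is 0.34 Å shorter than the calculated value.

The ring bonds at C9 are the next question. One of them goes from a C3-C9 distance of 1.54 Å at the reactant end of the path to a C3-C9 distance of 2.59 Å at the transition state. The other goes from an O2-C9 distance of 1.37 Å at the reactant end of the path to an O2-C9 distance of 2.15 Å at the transition state.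

For the electronic side of the same motion, charges are IAO charges and bond orders are Wiberg bond orders in the IAO basis, at B3LYP-D3(BJ)/def2-SVP. The charge at C9 runs from 0.50 e on C9 at the reactant end of the path to 0.13 e on C9 at the transition state, and the charge at O2 runs from -0.35 e on O2 at the reactant end of the path to -0.55 e on O2 at the transition state. The two multiple bonds in the making show a C9-O6 bond order of 2.38 and a C7-O2 bond order of 1.28.

How far has each of the four forming and breaking bonds come? C3-C9 has covered 86% of the way to its product bond order, and O2-C9 has covered 78% of the way to its product bond order. C7-H7 has covered 28% of the way to its product bond order, and C3-H7 has covered 20% of the way to its product bond order. The four forming and breaking bonds have made 53% of their change in bond order on average. The blind forecast that the transition state would be central holds: the transition state is central.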